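`C[S@+:1]([CH2-:2])[CH2:6][CH:8](c1ccco1)c1ccco1`

The reactant is a sulfonium ylide whose sulfur, S1, carries a formal positive charge and three carbon groups: a methyl group, the methylene C2 with a formal negative charge, and the methylene C6. C6 is bonded to C8, which bears one hydrogen, H8, and two furan rings, each joined through the ring carbon next to its oxygen. The reaction as drawn is `C[S@+:1]([CH2-:2])[CH2:6][CH:8](c1ccco1)c1ccco1>>C[S:1][CH3:2].c1coc([C:8](c2ccco2)=[CH2:6])c1`. The step drawn here, read from left to right, is an alpha',beta elimination of a free sulfonium ylide over five centres, the ylide carbon taking the beta hydrogen, giving an alkene and a sulfide. The products are dimethyl sulfide, `C[S:1][CH3:2]`, and the alkene `[CH2:6]=[C:8](c1ccco1)c1ccco1`, and neither carries a formal charge. One bond forms and two break: H8-C2 forms, while H8-C8 and C6-S1 break. H8 passes from C8 to C2, and C8-C6 rises to a double bond. In the sulfide, S1 bears two methyl groups, one of them made up of C2 and H8. S1 is drawn with a defined configuration in the ylide; in the sulfide its two carbon groups are alike and it has none. In the alkene, C8 bears the two furan rings and C6 is the methylene end. The reacting atoms S1, C2, H8, C8 and C6 form a ring of five atoms at the saddle point. The level is B3LYP-D3(BJ)/def2-SVP throughout, and the kind of energy is electronic; barriers are heights above the reactant at its lowest located minimum; the geometries are those optimised in the gas phase, and a solvent model enters by single-point energies on them. In the gas phase this step's barrier is 4.0 kcal/mol; in a conductor-like polarizable continuum model of acetonitrile it is 4.4 kcal/mol: the change of medium shifts the barrier by +0.4 kcal/mol. Across the 62 steps counted in this class, the barrier shifts by a median of +1.2 kcal/mol, in eight of ten steps by +0.3 kcal/mol to +2.2 kcal/mol; this step belongs to those counted and lies within that span. If a further step of this class is in question, the barrier in the conductor-like model of acetonitrile is estimated as the one in the gas phase plus 1.2 kcal/mol; that estimate has a margin of 1.0 kcal/mol, the span's greatest distance from the median; that margin is on the change of medium alone; the margin of this class is larger than half of its median shift (1.0 kcal/mol against 1.2 kcal/mol): in eight of ten counted steps the barrier shifts the same way, by +0.3 kcal/mol at one end and +2.2 kcal/mol at the other, so the class gives the direction and not the size. Taking this step as the case, 4.0 kcal/mol plus 1.2 kcal/mol is 5.2 kcal/mol, while the conductor-like model of acetonitrile gives 4.4 kcal/mol, and that leaves 0.8 kcal/mol, inside the margin; had nothing been added, only 0.4 kcal/mol would lie between the two: this step is served better without the rule.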